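`[H]/N=[C:6](/ON)[CH2:8][CH2:4][NH2:2]`

Bonds to watch: C6-N2, C8-C6, C4-N2 and C8-C4, all in `[H]/N=[C:6](/ON)[CH2:8][CH2:4][NH2:2]>>[CH2:8]=[CH2:4].[H]/N=[C:6](/ON)[NH2:2]`. A carbon-nitrogen bond forms, a carbon-carbon bond breaks, a carbon-nitrogen bond breaks and a carbon-carbon single bond becomes a double bond: this pattern the step shares with the other members of its class, steps that start from one molecule, all from two public data sets, all recomputed alike. For the class it counts which bonds change and which of them share an atom, nothing else in the molecule; no member has more than 10 non-hydrogen atoms.

C6-N2 is the new bond, C8-C6 and C4-N2 are the two that break, and C8-C4 rises to a double bond. The reactant is one open-chain molecule. C6 has three neighbours: an imine nitrogen, double-bonded to it and carrying one hydrogen; an oxygen, single-bonded to it and carrying an amino group; and C8. C8 and C4 are two methylene groups in a row, each with two hydrogens. C4 bears N2, a primary amine nitrogen with two hydrogens of its own. C6 and N2 are linked through C8 and C4. In the calculation, C6, C8, C4 and N2 form a ring of four atoms at the saddle point, and this ring is closed by C6-N2 as it forms. Two molecules leave the step. One is ethene, made of C8 and C4 with their hydrogens. The other is new at C6, which now bears N2 as an amino group in the place of C8, beside the imine nitrogen and the oxygen.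

Counted from the minimum at the reactant end of the path: electronic energies, gas phase, geometries from B3LYP-D3(BJ)/def2-SVP throughout. This step's barrier is 76.0 kcal/mol at B3LYP-D3(BJ)/def2-SVP and 79.6 kcal/mol at ωB97M-V/def2-TZVP: it moves by +3.6 kcal/mol. The class's own record, 419 steps computed alike: a median move of +3.8 kcal/mol, eight of ten from +0.7 kcal/mol to +7.7 kcal/mol: this step lies inside that span. A median move of +3.8 kcal/mol is less than the scatter around it: the allowance counts for more than the median; for a next step of this class computed alike, add the class's median to its barrier at B3LYP-D3(BJ)/def2-SVP and allow 3.9 kcal/mol either way for the barrier at ωB97M-V/def2-TZVP: in the class itself that held for eight of ten or more of the steps. Taken as it is, this step's barrier at B3LYP-D3(BJ)/def2-SVP misses the one at ωB97M-V/def2-TZVP by 3.6 kcal/mol; adding the median gives 79.8 kcal/mol and leaves 0.2 kcal/mol: within the allowance. This step is one of the 419 steps counted.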